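The forecaster could see the drawn structures and the bonds that change, along with the level and the medium, and it could see no number from the calculation. The reaction as drawn is `Fc1cccc([C:1]#[N+:2][O-:9])c1.CS[C:6]#[C:8]C>>CS[c:6]1[o:9][n:2][c:1](-c2cccc(F)c2)[c:8]1C`. As drawn, from left to right, this step is a 1,3-dipolar cycloaddition of a nitrile oxide to an alkyne. Partner A is `[O-:9][N+:2]#[C:1]c1cccc(F)c1`, which bears C1, N2 and O9, and partner B is `C[C:8]#[C:6]SC`, which bears C6 and C8.

Read the drawing from left to right. C1 carries a fluorinated benzene ring and is joined by a triple bond to N2, and N2 in turn holds O9. N2 has the formal positive charge and O9 the formal negative one. In the other molecule C6 and C8 share a triple bond, with a methylthio group on C6 and a methyl group on C8. Two bonds form, C1-C8 and O9-C6, and these close a five-membered ring of C1, N2, O9, C6 and C8.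

The forecaster reasoned that both new bonds would form in a single transition state. The forecaster reasoned that the sulfur on C6 would donate a lone pair into the triple bond and push electron density onto C8. It expected C8 to act as the nucleophilic end of partner B. The forecaster judged C1 to be the electrophilic end of partner A, and it thought the fluorinated ring would sharpen that a bit. It expected the pull between C8 and C1 to be the main interaction, and it expected C1-C8 to be the shorter of the two forming bonds at the transition state. The forecaster guessed a figure for each of the two lengths.

The forecaster reasoned that the orbitals of the two partners should pair well and keep down the electronic part of the barrier. It thought the free energy would carry an entropy penalty for bringing two molecules into one organised array. The forecaster guessed a free-energy barrier from these contributions. The forecaster concluded that the transition state would be central, with both forming bonds still long and the alkyne already bent.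

The calculation takes over here. The path runs in one stage, and the saddle point has a single imaginary frequency of 416i cm-1. The two new ring bonds settle at C1-C8 measuring 1.44 Å at the product end of the path and O9-C6 measuring 1.35 Å. The saddle point itself has C1-C8 measuring 2.19 Å at the transition state. The forecast of 2.15 Å for C1-C8 turned out 0.04 Å too short, which counts as a hit. On the oxygen side of the ring the structure shows O9-C6 measuring 2.54 Å. The forecast of 2.45 Å for O9-C6 turned out 0.09 Å too short, which counts as a hit.

How far have the bonds come at that point? Charges are IAO charges and bond orders are Wiberg bond orders in the IAO basis, at B3LYP-D3(BJ)/def2-SVP. The saddle point carries a C1-C8 bond order of 0.28 at the transition state and an O9-C6 bond order of 0.15. In the links that were there from the start, the same structure shows an N2-O9 bond order of 1.41, a C1-N2 bond order of 2.08 and a C8-C6 bond order of 2.43. The two forming bonds have made 18% of their change in bond order on average. On the position of the saddle point, the blind forecast that the transition state would be central does not hold: the saddle point is early.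

Next come the orbitals of the two partners. The gap from the HOMO of partner A to the LUMO of partner B at B3LYP-D3(BJ)/def2-SVP, 6.9 eV, is larger than the gap from the HOMO of partner B to the LUMO of partner A at B3LYP-D3(BJ)/def2-SVP, 4.0 eV. As for charge, partner B has given up 0.06 e of charge at the transition state, and partner A has taken up 0.06 e of charge at the transition state.

Energies come last. Energies are given in free energy (harmonic, 1 atm) at ωB97M-V/def2-TZVP//B3LYP-D3(BJ)/def2-SVP in the gas phase and a barrier is counted from the separated molecules, unless something else is named. Closing the ring gives a reaction energy of -63.6 kcal/mol at ωB97M-V/def2-TZVP//B3LYP-D3(BJ)/def2-SVP in the gas phase, in free energy (harmonic, 1 atm), between the separate, relaxed molecules of the two sides. The energy of the saddle point splits into the cost of distorting each partner and what the two partners offer each other. The electronic distortion energy of partner B at B3LYP-D3(BJ)/def2-SVP in the gas phase, 9.3 kcal/mol, is smaller than that of partner A, 17.4 kcal/mol. The 17.4 kcal/mol of electronic energy to distort partner A, the 9.3 kcal/mol of electronic energy to distort partner B and the electronic interaction energy of -14.7 kcal/mol between them add up to the barrier of 12.0 kcal/mol in electronic energy above the separated molecules at B3LYP-D3(BJ)/def2-SVP in the gas phase. For the whole climb the calculation gives a 29.9 kcal/mol barrier at ωB97M-V/def2-TZVP//B3LYP-D3(BJ)/def2-SVP in the gas phase, in free energy (harmonic, 1 atm), above the separated molecules. The blind forecast of 24.0 kcal/mol for the barrier in free energy (harmonic, 1 atm) above the separated molecules at ωB97M-V/def2-TZVP//B3LYP-D3(BJ)/def2-SVP in the gas phase turned out 5.9 kcal/mol too low.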